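`C[C@H]1[C@H](CO)[C@@:4]2(C)[N:2]=[N:5][C@@H:3]1[N:1]=[N:9]2`

C4-N9 and N1-C3 are the two bonds that have to break in `C[C@H]1[C@H](CO)[C@@:4]2(C)[N:2]=[N:5][C@@H:3]1[N:1]=[N:9]2>>C[C@H]1[C@H](CO)[C:4](C)=[N:2][N:5]=[CH:3]1.[N:1]#[N:9]`. Nothing new joins two atoms that were apart: the remaining changes are changes of order between atoms already bonded. C4-N2 rises to a double bond, C3-N5 rises to a double bond, and N5-N2 drops to a single bond. N9-N1, drawn double in the bicycle, ends as the triple bond of dinitrogen. C4 carries the methyl group, C3 a hydrogen, and the two carbons between them on the third bridge carry a methyl and a hydroxymethyl group.

The step drawn here, read from left to right, is a retro-Diels-Alder loss of dinitrogen from the bicyclic adduct of an azine and an alkene.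

How high is the barrier of this step, and is it one number or several? Which kind of energy does a quoted figure belong to, and from which point on the path is it counted?

The baseline needs a convention. Energies are given in electronic energy at ωB97M-V/def2-TZVP//B3LYP-D3(BJ)/def2-SVP in the gas phase, unless something else is named, and a barrier is counted from the reactant at its lowest located minimum. On that footing the saddle point carries a 14.7 kcal/mol barrier in electronic energy above the reactant at its lowest located minimum at ωB97M-V/def2-TZVP//B3LYP-D3(BJ)/def2-SVP in the gas phase.

What does vibration do to that figure? Zero-point energy is the vibrational energy that a molecule keeps even in its lowest vibrational state. With this term the saddle point carries a 12.6 kcal/mol barrier in electronic energy with zero-point energy above the reactant at its lowest located minimum at ωB97M-V/def2-TZVP//B3LYP-D3(BJ)/def2-SVP in the gas phase. Going from electronic energy to electronic energy with zero-point energy at B3LYP-D3(BJ)/def2-SVP in the gas phase lowers the barrier, counted from the reactant at its lowest located minimum, by 2.1 kcal/mol.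

What does enthalpy make of it? The saddle point carries a 13.1 kcal/mol barrier in enthalpy above the reactant at its lowest located minimum at ωB97M-V/def2-TZVP//B3LYP-D3(BJ)/def2-SVP in the gas phase. Going from electronic energy to enthalpy at B3LYP-D3(BJ)/def2-SVP in the gas phase lowers the barrier, counted from the reactant at its lowest located minimum, by 1.7 kcal/mol.

And free energy? The harmonic treatment brings a 12.1 kcal/mol barrier in free energy (harmonic, 1 atm) above the reactant at its lowest located minimum at ωB97M-V/def2-TZVP//B3LYP-D3(BJ)/def2-SVP in the gas phase, and going from electronic energy to free energy (harmonic, 1 atm) at B3LYP-D3(BJ)/def2-SVP in the gas phase lowers the barrier, counted from the reactant at its lowest located minimum, by 2.7 kcal/mol.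

How much hangs on the low modes? Their treatment yields a 12.1 kcal/mol barrier in free energy (low modes after Grimme, 1 atm) above the reactant at its lowest located minimum at ωB97M-V/def2-TZVP//B3LYP-D3(BJ)/def2-SVP in the gas phase, and going from electronic energy to free energy (low modes after Grimme, 1 atm) at B3LYP-D3(BJ)/def2-SVP in the gas phase lowers the barrier, counted from the reactant at its lowest located minimum, by 2.6 kcal/mol.

What about the standard state? The other choice gives a 12.1 kcal/mol barrier in free energy (harmonic, 1 M) above the reactant at its lowest located minimum at ωB97M-V/def2-TZVP//B3LYP-D3(BJ)/def2-SVP in the gas phase and, with the low modes treated, a 12.1 kcal/mol barrier in free energy (low modes after Grimme, 1 M) above the reactant at its lowest located minimum at ωB97M-V/def2-TZVP//B3LYP-D3(BJ)/def2-SVP in the gas phase.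

From where is the count taken? So far the zero has been the reactant at its lowest located minimum. The path also has a minimum at its reactant end, a starting point of its own. In electronic energy, the saddle point carries a 13.1 kcal/mol barrier in electronic energy above the minimum at the reactant end of the path at ωB97M-V/def2-TZVP//B3LYP-D3(BJ)/def2-SVP in the gas phase.

Where does the step lead? It ends at `CC1=NN=C[C@@H](C)[C@@H]1CO`, a ring of six atoms, and `N#N`. The step shows a reaction energy of -32.7 kcal/mol in electronic energy between the minima at the two ends of the path at B3LYP-D3(BJ)/def2-SVP in the gas phase. The step has a reaction energy of -34.7 kcal/mol in electronic energy between the minima at the two ends of the path at ωB97M-V/def2-TZVP//B3LYP-D3(BJ)/def2-SVP in the gas phase.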